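Question: for the rearrangement `O=[C:8](O)[NH:4]N[N:9]=[O:6]>>O=[C:8](O)[O:6][n:9]1[nH][nH:4]1`, describe the step from its structures and state how high its barrier comes out at each of the levels applied to it.

The bonds change within a ring of four reacting atoms at the saddle point: C8, N4, N9 and O6. In the reactant `O=[C:8](O)[NH:4]N[N:9]=[O:6]` these atoms lie along an open chain. The carboxyl carbon C8 is bonded to N4, an unlabelled nitrogen that carries a hydrogen links N4 to N9, and N9 is drawn with a double bond to the terminal oxygen O6. In the product `O=[C:8](O)[O:6][n:9]1[nH][nH:4]1` the carboxyl group sits on oxygen. Reading one drawing against the other, C8-O6 forms, N4-N9 forms and N4-C8 breaks. N9-O6 drops to a single bond. The new bond N4-N9 joins two nitrogens that already share the middle nitrogen as a neighbour, so the product holds a ring of three nitrogen atoms, with the oxygen O6 attached to N9 outside it. The carboxyl group thus passes from N4 to O6 in the same step in which the small ring closes.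

What remains open is a matter of energy. How high is the saddle point above the open-chain minimum? How does the number differ when other levels are applied as single points to the structures already optimised? On conventions, the level is B3LYP-D3(BJ)/def2-SVP in the gas phase and the energies are given in electronic energy, unless something else is named; a barrier is counted from the minimum at the reactant end of the path.

At the level of the geometries themselves, the calculation finds an 83.1 kcal/mol barrier in electronic energy above the minimum at the reactant end of the path at B3LYP-D3(BJ)/def2-SVP in the gas phase. The product side comes with a 47.9 kcal/mol reaction energy in electronic energy between the minima at the two ends of the path at B3LYP-D3(BJ)/def2-SVP in the gas phase.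

The next level keeps the name and the basis set and leaves off the dispersion term. It yields an 83.9 kcal/mol barrier in electronic energy above the minimum at the reactant end of the path at B3LYP/def2-SVP//B3LYP-D3(BJ)/def2-SVP in the gas phase, along with a 47.8 kcal/mol reaction energy in electronic energy between the minima at the two ends of the path at B3LYP/def2-SVP//B3LYP-D3(BJ)/def2-SVP in the gas phase. As for the shift, going from B3LYP-D3(BJ)/def2-SVP to B3LYP/def2-SVP//B3LYP-D3(BJ)/def2-SVP, in electronic energy in the gas phase, moves the barrier, counted from the minimum at the reactant end of the path, by 0.9 kcal/mol, which counts as about the same.

Then come the two levels that bear another name and another basis set. The single points of one of them give a 77.2 kcal/mol barrier in electronic energy above the minimum at the reactant end of the path at M06-2X/def2-TZVP//B3LYP-D3(BJ)/def2-SVP in the gas phase. For the same level the two ends of the path are separated by a 39.2 kcal/mol reaction energy in electronic energy between the minima at the two ends of the path at M06-2X/def2-TZVP//B3LYP-D3(BJ)/def2-SVP in the gas phase. Set against the level of the geometries, going from B3LYP-D3(BJ)/def2-SVP to M06-2X/def2-TZVP//B3LYP-D3(BJ)/def2-SVP, in electronic energy in the gas phase, lowers the barrier, counted from the minimum at the reactant end of the path, by 5.8 kcal/mol.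

The remaining level returns a 77.3 kcal/mol barrier in electronic energy above the minimum at the reactant end of the path at ωB97M-V/def2-TZVP//B3LYP-D3(BJ)/def2-SVP in the gas phase. Its companion value for the ring product is a 41.3 kcal/mol reaction energy in electronic energy between the minima at the two ends of the path at ωB97M-V/def2-TZVP//B3LYP-D3(BJ)/def2-SVP in the gas phase. For this last pair of levels, going from B3LYP-D3(BJ)/def2-SVP to ωB97M-V/def2-TZVP//B3LYP-D3(BJ)/def2-SVP, in electronic energy in the gas phase, lowers the barrier, counted from the minimum at the reactant end of the path, by 5.8 kcal/mol.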